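Let us begin with what the forecaster could see, and what not. It had the two drawn molecules, the list of bonds that change, the level, the medium and the questions to be answered. It had no energy, no length and no bond order from any calculation. You are in the same position for the next few minutes, so look at the drawings with me.

Here is the whole step: `CCC(=O)[N-:6][N+:2](C)=[CH2:5].Cl[C:8]#[CH:3]>>CCC(=O)[N:6]1[N:2](C)[CH2:5][C:8](Cl)=[CH:3]1`. To fix the names, partner A is `[CH2:5]=[N+:2](C)[N-:6]C(=O)CC`, which bears N2, C5 and N6, and partner B is `[CH:3]#[C:8]Cl`, which bears C3 and C8. What has to happen? C5-C8 forms and N6-C3 forms, and the product `CCC(=O)[N:6]1[CH:3]=[C:8](Cl)[CH2:5][N:2]1C` is a five-membered ring. C5 is a methylene carbon, N6 carries the formal negative charge and the acyl group, and the chlorine stands on C8.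

How did the forecaster go on from there? The forecaster pictured a single cyclic array in which both new bonds would be partly made. The forecaster reasoned that the acyl group on the charged nitrogen tames that end of the three-atom unit, and it reasoned that the methylene carbon should be the livelier end. The forecaster judged the chlorine to polarise the triple bond only weakly. The forecaster thought alkynes sluggish toward such partners, so it expected a middling electronic climb with an entropy cost on top when counted as free energy from separate molecules. On geometry, the forecaster argued that the carbon-carbon contact should carry the main interaction, so it expected that contact to be the shorter of the two and the carbon-nitrogen contact the longer. On the look of the saddle point, the forecaster assumed a strongly energy-releasing ring closure, so the transition state should come before the midpoint; its committed guess was early.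

Now to the computed saddle point, beginning with geometry. How close has the methylene carbon come to the chlorine-bearing carbon? The optimised structure has C5-C8 at 2.30 Å at the transition state. The forecast of 2.20 Å for C5-C8 came out 0.10 Å too short, which counts as a hit. And the other contact? There you find N6-C3 at 2.33 Å. On this second distance, the forecast of 2.40 Å for N6-C3 came out 0.07 Å too long, which counts as a hit. For scale, the finished ring shows C5-C8 at 1.51 Å at the product end of the path and N6-C3 at 1.40 Å.

Lengths are one gauge; bond orders are another. A word on definitions: the bond orders are of Wiberg's kind, in the IAO basis and the charges are IAO charges, at B3LYP-D3(BJ)/def2-SVP. By that gauge C5-C8 has covered 26% of the way to its product bond order at the transition state, and N6-C3 has covered 19% of the way to its product bond order. On average the two forming bonds stand at 22% of their change in bond order. Where along the way does the saddle point stand, then? The blind forecast that the transition state would be early holds: this is an early transition state.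

What remains is the height of the climb. You need the convention before any energy: barriers are counted from the separated molecules; unless something else is named they are given in free energy (harmonic, 1 M), in the gas phase, at ωB97M-V/def2-TZVP//B3LYP-D3(BJ)/def2-SVP. What is the climb made of? In the calculation, the 11.0 kcal/mol of electronic energy to distort partner A, the 9.4 kcal/mol of electronic energy to distort partner B and the electronic interaction energy of -12.3 kcal/mol between them add up to the barrier of 8.1 kcal/mol in electronic energy above the separated molecules at B3LYP-D3(BJ)/def2-SVP in the gas phase. How does the answer depend on the functional and basis? You can see the spread at once: the barrier in free energy (harmonic, 1 M) above the separated molecules in the gas phase, always with the saddle point and the minima on both sides as optimised at B3LYP-D3(BJ)/def2-SVP, comes to 18.3 kcal/mol at B3LYP-D3(BJ)/def2-SVP, 21.2 kcal/mol at B3LYP-D3(BJ)/def2-TZVP, 20.5 kcal/mol at M06-2X/6-31G(d), 21.3 kcal/mol at ωB97X-D/def2-SVP and 23.0 kcal/mol at ωB97M-V/def2-TZVP. As for the height, the blind forecast of 24.0 kcal/mol for the barrier in free energy (harmonic, 1 M) above the separated molecules at ωB97M-V/def2-TZVP//B3LYP-D3(BJ)/def2-SVP in the gas phase came out 1.0 kcal/mol too high, which counts as a hit.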